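Start with the groups on the reacting atoms of `C/[CH:2]=[CH:8]/[CH2:1][CH2:9]/[CH:3]=[CH:6]/c1ccc(O)cc1>>C[C@H:2]([CH:8]=[CH2:1])[C@H:6](c1ccc(O)cc1)[CH:3]=[CH2:9]`. C2 carries a methyl group, and C6 carries a hydroxyphenyl group. C1 and C9 are the two methylene carbons between the double bonds.

The step drawn here, read from left to right, is a Cope rearrangement.

Which bonds must change? C2-C6 forms and C1-C9 breaks. C8-C1 and C9-C3 rise to double bonds, while C2-C8 and C3-C6 drop to single bonds. At the transition state the reacting atoms form a ring of six atoms, in a chair.

Now, what would you expect from these structures? The forecaster reasoned that the step should be uphill. It argued that two internal double bonds would give way to two terminal vinyl groups, and that the conjugation with the ring would be lost. For the barrier, the forecaster reasoned that the aryl group on a bond-forming end should spread partial radical character into the ring and bring the barrier down. The methyl group on the other end was expected to add a small stabilisation of the same kind. Against this, an uphill step would push the transition state later and raise the barrier somewhat.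

How high is the climb, then? Before any number, fix the terms: what follows is electronic energy at ωB97M-V/def2-TZVP on geometries from B3LYP-D3(BJ)/def2-SVP in the gas phase, with each barrier counted from the reactant at its lowest located minimum, wherever nothing else is named. The calculation places the saddle point at a 39.5 kcal/mol barrier at ωB97M-V/def2-TZVP//B3LYP-D3(BJ)/def2-SVP in the gas phase, in electronic energy, above the reactant at its lowest located minimum. On the barrier, the blind forecast of 31.0 kcal/mol for the barrier in electronic energy above the reactant at its lowest located minimum at ωB97M-V/def2-TZVP//B3LYP-D3(BJ)/def2-SVP in the gas phase proved 8.5 kcal/mol too low.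

What happens as you change the kind of energy? Add the zero-point term and you reach a 38.3 kcal/mol barrier at ωB97M-V/def2-TZVP//B3LYP-D3(BJ)/def2-SVP in the gas phase, in electronic energy with zero-point energy, above the reactant at its lowest located minimum. Enthalpy gives a 37.7 kcal/mol barrier at ωB97M-V/def2-TZVP//B3LYP-D3(BJ)/def2-SVP in the gas phase, in enthalpy, above the reactant at its lowest located minimum. Go on to free energy and you have a 41.0 kcal/mol barrier at ωB97M-V/def2-TZVP//B3LYP-D3(BJ)/def2-SVP in the gas phase, in free energy (harmonic, 1 atm), above the reactant at its lowest located minimum. Swap in the low-mode treatment and the entry becomes a 39.9 kcal/mol barrier at ωB97M-V/def2-TZVP//B3LYP-D3(BJ)/def2-SVP in the gas phase, in free energy (low modes after Grimme, 1 atm), above the reactant at its lowest located minimum.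

One more choice remains. The standard state is the reference concentration or pressure to which a free energy refers each dissolved species. Changing it, you find a 41.0 kcal/mol barrier at ωB97M-V/def2-TZVP//B3LYP-D3(BJ)/def2-SVP in the gas phase, in free energy (harmonic, 1 M), above the reactant at its lowest located minimum. The low-mode treatment on that footing gives a 39.9 kcal/mol barrier at ωB97M-V/def2-TZVP//B3LYP-D3(BJ)/def2-SVP in the gas phase, in free energy (low modes after Grimme, 1 M), above the reactant at its lowest located minimum.

Where does the count begin? Every barrier so far starts from the reactant at its lowest located minimum. Take the starting point on the path itself and you get a 39.3 kcal/mol barrier at ωB97M-V/def2-TZVP//B3LYP-D3(BJ)/def2-SVP in the gas phase, in electronic energy, above the minimum at the reactant end of the path.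

And where does the step lead? The step has a reaction energy of 5.0 kcal/mol at ωB97M-V/def2-TZVP//B3LYP-D3(BJ)/def2-SVP in the gas phase, in electronic energy, between the minima at the two ends of the path. The calculation also finds a reaction energy of 4.9 kcal/mol at ωB97M-V/def2-TZVP//B3LYP-D3(BJ)/def2-SVP in the gas phase, in electronic energy, between the reactant and the product, each at its lowest located minimum. The path shows a reaction energy of 8.2 kcal/mol at B3LYP-D3(BJ)/def2-SVP in the gas phase, in electronic energy, between the minima at the two ends of the path. The blind forecast of 7.0 kcal/mol for the reaction energy in electronic energy between the reactant and the product, each at its lowest located minimum at ωB97M-V/def2-TZVP//B3LYP-D3(BJ)/def2-SVP in the gas phase proved 2.1 kcal/mol too high.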